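`N#Cc1cccc([CH2:1][CH2:4][O:9][CH:5]=[O:8])c1`

A phenyl ring with a cyano group in the meta position sits on C1, which also bears H1 and is joined to the methylene carbon C4. C4 carries the ester oxygen O9, and O9 is bonded to the formyl carbon C5, whose double bond runs to the carbonyl oxygen O8. The reaction as drawn is `N#Cc1cccc([CH2:1][CH2:4][O:9][CH:5]=[O:8])c1>>N#Cc1cccc([CH:1]=[CH2:4])c1.[O:9]=[CH:5][OH:8]`. As drawn, from left to right, this step is an ester pyrolysis (syn elimination of an acid from a carboxylic or carbonic ester).

Reading across the arrow, H1-O8 forms, H1-C1 breaks and C4-O9 breaks. C1-C4 rises to a double bond, O9-C5 gains double-bond character and C5-O8 drops to a single bond. The atoms H1, C1, C4, O9, C5 and O8 form a ring of six atoms at the transition state.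

From these structures the forecaster reasoned that the elimination would have no intermediate, and it concluded that the path should run in one stage. The forecaster thought a formate would be among the less reactive esters here. It reasoned that the aryl ring on C1 would offset this by conjugating with the forming double bond. The cyano group was thought to assist the transfer of H1 to O8 mildly. The forecaster assumed that H1-C1 and H1-O8 belong to one transfer of H1, and it expected H1-C1 to change marginally before H1-O8. The forecaster pictured the two partial bonds to H1 with similar lengths at the transition state, and it concluded that this transition state would be central.

What follows is electronic energy at B3LYP-D3(BJ)/def2-SVP in the gas phase wherever nothing else is named, with each barrier counted from the minimum at the reactant end of the path. The charges are IAO charges and the bond orders are of Wiberg's kind, in the IAO basis.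

The atoms to watch on the climb are H1, O8, C1, C4 and O9. 25% into the stretch of the path in which the bonds change, the electronic energy at B3LYP-D3(BJ)/def2-SVP in the gas phase stands at 27.6 kcal/mol above the minimum at the reactant end of the path; H1-O8 is 1.64 Å long (bond order 0.09), H1-C1 is 1.10 Å long (0.79), C4-O9 is 1.74 Å long (0.77).

Where does the transition state lie? The transition state lies at 53% of the stretch of the path in which the bonds change. The blind forecast that the transition state would be central holds: judged by how far the bond changes have come at the transition state, 54% on average (under 40% early, over 60% late), the transition state is central; the per cent of the stretch says where it lies on the way, which is another measure.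

How high does it stand? The calculation gives a 48.7 kcal/mol barrier in electronic energy above the minimum at the reactant end of the path at ωB97M-V/def2-TZVP//B3LYP-D3(BJ)/def2-SVP in the gas phase. The path's own profile has a 44.6 kcal/mol barrier in electronic energy above the minimum at the reactant end of the path at B3LYP-D3(BJ)/def2-SVP in the gas phase. The blind forecast of 43.0 kcal/mol for the barrier in electronic energy above the minimum at the reactant end of the path at B3LYP-D3(BJ)/def2-SVP in the gas phase was 1.6 kcal/mol too low, which counts as a hit.

Where along the path do H1-C1, H1-O8 and C4-O9 each change? H1-C1 reaches half of its change at 50% of the stretch of the path in which the bonds change; H1-O8 reaches half of its change at 52% of that stretch; C4-O9 reaches half of its change at 52% of that stretch. The blind forecast that H1-C1 would change before H1-O8 along the path stays open: the calculation does not settle it. As for the shape of the path, the forecast that the path would run in one stage holds: the path runs in one stage.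

Past the saddle point, the same atoms H1, O8, C1, C4 and O9 are the ones to read. 99% into the stretch of the path in which the bonds change, the electronic energy at B3LYP-D3(BJ)/def2-SVP in the gas phase stands at 24.3 kcal/mol above the minimum at the reactant end of the path; H1-O8 is 0.98 Å long (bond order 0.77), H1-C1 is 1.86 Å long (0.06), C4-O9 is 2.23 Å long (0.08). At 99% of that stretch the path is not yet at its end: the energy there lies 16.0 kcal/mol above the minimum at the product end of the path. The step carries a reaction energy of 8.3 kcal/mol in electronic energy between the minima at the two ends of the path at B3LYP-D3(BJ)/def2-SVP in the gas phase.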